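How far is the barrier of this step corrected, and which way: `C/C(N)=[CH:6]\[C:1](=[C:4](N)N)[NH2:8]>>C/C(N)=[CH:6]\[C:4](N)(N)[C-:1]=[NH2+:8]`?

Begin with the two bonds at stake: C4-C6 has to be made and C1-C6 has to be broken. A carbon-carbon bond forms, a carbon-carbon bond breaks, a carbon-nitrogen single bond becomes a double bond and a carbon-carbon double bond becomes a single bond: this step and the other members of its class, steps that start from one molecule, taken from a public data set and computed anew, share this pattern of bonds. Of a structure only the changing bonds, and which of them have an atom in common, decide on membership; 10 non-hydrogen atoms is the largest member's size.

Now look at the reactant. It is a neutral diene with four carbons in its backbone. At one end stands an unlabelled carbon that bears a methyl group and an amino group and is double-bonded to C6. C6 bears one hydrogen and is singly bonded to C1. C1 is double-bonded to C4 and carries the amino nitrogen N8, which bears two hydrogens. C4, at the other end, carries two amino groups of its own.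

The alkenyl unit that contains C6 stands on C1 in the reactant and on C4 in the product. At the saddle point C1, C4 and C6 are the three atoms of a ring of reacting atoms, and N8 lies outside it.

New in the product is a C4 with four single bonds, to its two amino groups, to C6 and to C1. C1 now has just two neighbours, C4 and N8, and carries a formal negative charge. C1-N8 rises to a double bond, C4-C1 drops to a single bond, and N8 carries a formal positive charge.

Both barriers count from the minimum at the reactant end of the path, at B3LYP-D3(BJ)/def2-SVP, with geometries and harmonic frequencies of that level, as an ideal gas at 298.15 K and 1 atm; in this class one molecule passes through the saddle point. From electronic to Gibbs free energy a barrier adds three changes: zero-point energy, thermal enthalpy, and entropy times minus the temperature. This step's barrier is 64.9 kcal/mol in electronic energy and 63.2 kcal/mol in free energy: a correction of -1.7 kcal/mol. Over 110 counted steps of the class: a median correction of -1.6 kcal/mol, -2.5 kcal/mol to -0.8 kcal/mol for four in five; this step's correction lies inside that range. A margin of 0.9 kcal/mol around the electronic barrier less 1.6 kcal/mol took in at least four in five of these steps: keep it for a further step. The rule's answer for this step is 63.3 kcal/mol, the calculated barrier 63.2 kcal/mol; they part by 0.1 kcal/mol: inside the margin.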